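`[H]/N=[CH:6]/[C:2](C)(C)[C:4](C)=O`

Bonds to make and break, by label: C4-H6, C6-H6 and C2-C4, in `[H]/N=[CH:6]/[C:2](C)(C)[C:4](C)=O>>C[C:2](C)=[C:6]=N.C[CH:4]=O`. The class of this step gathers steps that start from one molecule, drawn from two public data sets and recomputed at one level, in each of which, as here, a carbon-hydrogen bond forms, a carbon-carbon bond breaks, a carbon-hydrogen bond breaks and a carbon-carbon single bond becomes a double bond. Membership goes by the changing bonds and by which of them share an atom, not by what else the molecule bears; the largest member has 10 non-hydrogen atoms. The reactant is an open chain with three reacting carbons in a row: C6, C2, C4. C6 is an imine carbon: it bears H6 and a double bond to a nitrogen, and that nitrogen carries its own hydrogen. C2 is a quaternary carbon with two methyl groups, bonded to C6 and to C4. C4 is a ketone carbon with one methyl group and the carbonyl oxygen. The reacting atoms are C2, C4, C6 and H6, and at the saddle point they form a ring of four atoms. C6-H6 breaks and C2-C4 breaks. C4-H6 forms, and C2-C6 rises to a double bond. The one molecule becomes two. One product is `C[CH:4]=O`, acetaldehyde, where C4 now bears the former H6. The other is `C[C:2](C)=[C:6]=N`, a ketenimine, where C2 now has a double bond to C6, and C6 bears two double bonds and no hydrogen. In this class one molecule passes through the saddle point; its barriers here are measured from the minimum at the reactant end of the path, at B3LYP-D3(BJ)/def2-SVP, gas phase, on that level's own geometries and harmonic frequencies. No vibration is ever at rest; what all of them keep at absolute zero is the zero-point energy, and its change enters the barrier. In electronic energy the barrier is 78.0 kcal/mol, with zero-point energy 73.7 kcal/mol: this step's correction comes to -4.3 kcal/mol. 270 of this class's steps give a median correction of -3.7 kcal/mol; their middle four fifths span -5.7 kcal/mol to -2.9 kcal/mol; the step told here lies inside that range. For a further step of the class: its electronic barrier less 3.7 kcal/mol, margin 2.0 kcal/mol: enough in at least four of five counted steps. 78.0 kcal/mol less 3.7 kcal/mol leaves 74.3 kcal/mol; computed: 73.7 kcal/mol; the gap, 0.6 kcal/mol, lies inside the margin.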